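In `[CH:8]#[N+:1][S-:4]` the carbon C8 carries one hydrogen and a triple bond to N1, and N1 carries S4 at the far end with its formal negative charge. In `[CH2:9]=[CH:6]C(=O)OC` the ester group sits on C6, while C9 is a bare methylene end. C8-C6 and S4-C9 form, C8-N1 drops to a double bond, and C6-C9 drops to a single bond. The product is a five-membered ring with one nitrogen and one sulfur, and the ester group stays on it.

As drawn, from left to right, this step is a 1,3-dipolar cycloaddition of a nitrile sulfide to an alkene.

What barrier would the structures lead one to expect? The forecaster reasoned that the dipole was very reactive and that the ester group lowered the empty orbital of the alkene. It reasoned, mistakenly, that the best orbital match would join C8 to C9, though that empty orbital is best matched by joining C9 to the sulfur, the nucleophilic end of a nitrile sulfide. On that mistaken premise, the path drawn here, with C8 on C6, was expected to give up some of the supposed match and to pay for it in the barrier.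

And what reaction energy would one expect? The forecaster reasoned that two new sigma bonds would replace two pi bonds, one of them in a high-energy dipole. It expected a strongly exothermic step, though one held back by weak carbon-sulfur bonds.

How high is the saddle point, then? Energies are given in electronic energy at ωB97M-V/def2-TZVP//B3LYP-D3(BJ)/def2-SVP in the gas phase, unless something else is named, and a barrier is counted from the separated molecules. The step faces a barrier of 5.2 kcal/mol in electronic energy above the separated molecules at ωB97M-V/def2-TZVP//B3LYP-D3(BJ)/def2-SVP in the gas phase. For this height, the blind forecast of 11.0 kcal/mol for the barrier in electronic energy above the separated molecules at ωB97M-V/def2-TZVP//B3LYP-D3(BJ)/def2-SVP in the gas phase was 5.8 kcal/mol too high.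

How much energy does closing the ring release? The calculation finds a reaction energy of -51.7 kcal/mol in electronic energy between the separate, relaxed molecules of the two sides at ωB97M-V/def2-TZVP//B3LYP-D3(BJ)/def2-SVP in the gas phase. The blind forecast of -48.0 kcal/mol for the reaction energy in electronic energy between the separate, relaxed molecules of the two sides at ωB97M-V/def2-TZVP//B3LYP-D3(BJ)/def2-SVP in the gas phase was 3.7 kcal/mol too high.

What does the zero-point term do to the saddle point? Going from electronic energy to electronic energy with zero-point energy at B3LYP-D3(BJ)/def2-SVP in the gas phase raises the barrier, counted from the separated molecules, by 1.3 kcal/mol. The step then has a barrier of 6.5 kcal/mol in electronic energy with zero-point energy above the separated molecules at ωB97M-V/def2-TZVP//B3LYP-D3(BJ)/def2-SVP in the gas phase.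

Does enthalpy change the picture? Going from electronic energy to enthalpy at B3LYP-D3(BJ)/def2-SVP in the gas phase moves the barrier, counted from the separated molecules, by 0.4 kcal/mol, which counts as about the same. The value here is a barrier of 5.7 kcal/mol in enthalpy above the separated molecules at ωB97M-V/def2-TZVP//B3LYP-D3(BJ)/def2-SVP in the gas phase.

What happens with free energy? Going from electronic energy to free energy (harmonic, 1 atm) at B3LYP-D3(BJ)/def2-SVP in the gas phase raises the barrier, counted from the separated molecules, by 12.1 kcal/mol. The harmonic treatment arrives at a barrier of 17.3 kcal/mol in free energy (harmonic, 1 atm) above the separated molecules at ωB97M-V/def2-TZVP//B3LYP-D3(BJ)/def2-SVP in the gas phase.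

How much do the low modes matter? Treating them after Grimme yields a barrier of 17.8 kcal/mol in free energy (low modes after Grimme, 1 atm) above the separated molecules at ωB97M-V/def2-TZVP//B3LYP-D3(BJ)/def2-SVP in the gas phase.

What remains is the standard state. The standard state of a free energy for dissolved molecules is each species at unit molar concentration. With the harmonic treatment, the step then shows a barrier of 15.4 kcal/mol in free energy (harmonic, 1 M) above the separated molecules at ωB97M-V/def2-TZVP//B3LYP-D3(BJ)/def2-SVP in the gas phase. With the low modes after Grimme, the calculation ends at a barrier of 15.9 kcal/mol in free energy (low modes after Grimme, 1 M) above the separated molecules at ωB97M-V/def2-TZVP//B3LYP-D3(BJ)/def2-SVP in the gas phase.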